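`[CH2:3]=[O+:4][O-:2].C1CC1[CH:1]=[CH2:8]>>C1CC1[C@H:1]1[O:2][O:4][CH2:3][CH2:8]1`

`[CH2:3]=[O+:4][O-:2].COc1cccc([CH:1]=[CH2:8])c1>>COc1cccc([C@H:1]2[O:2][O:4][CH2:3][CH2:8]2)c1`

One class holds both reactions shown: taken from left to right as drawn, either one is a 1,3-dipolar cycloaddition of a carbonyl oxide to an alkene.

One group is changed between the two reactions: a cyclopropyl ring in the cyclopropyl member, a 3-methoxyphenyl ring in the 3-methoxyphenyl member. The left-hand side of each reaction holds two separate molecules. One is the carbonyl oxide, the same in both members, with C3 as its methylene carbon, O4 as its positively charged middle oxygen and O2 as its negatively charged end oxygen. The other is an alkene made up of C1, which bears the changed group, and the methylene carbon C8. The right-hand side of each reaction holds one neutral molecule with a five-membered ring containing two neighbouring oxygens. For both members, the same changes connect the two sides. C3-C8 forms and O2-C1 forms. C3-O4 drops to a single bond, and C8-C1 drops to a single bond. In each member, the changed group is bonded directly to C1 on both sides, so it sits on an atom whose bonds change. In the 3-methoxyphenyl member, the methoxy group stands meta to the ring carbon bonded to C1.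

Only the medium changes; the reaction energies stay electronic and at B3LYP-D3(BJ)/def2-SVP; a difference of 1.0 kcal/mol or less is too close to call; above that, the lower reaction energy is the more negative or less positive one; structures are not part of the comparison: reactants and products are the gas-phase ones in both media; for both members the reaction energy is taken between the separate, relaxed molecules of the two sides, right-hand side less left-hand side.

In the gas phase the reaction energy of the cyclopropyl member is -69.2 kcal/mol and that of the 3-methoxyphenyl member -66.4 kcal/mol, so that the cyclopropyl member lies 2.8 kcal/mol lower.

In a conductor-like polarizable continuum model of acetonitrile the cyclopropyl member shows a reaction energy of -64.1 kcal/mol, the 3-methoxyphenyl member one of -61.5 kcal/mol: the cyclopropyl member is lower in reaction energy by 2.6 kcal/mol.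

Run the 3-methoxyphenyl member's reaction forwards and the cyclopropyl member's backwards, on paper: the energy of that exchange is the 3-methoxyphenyl member's reaction energy less the cyclopropyl member's.

From the gas phase to the conductor-like model of acetonitrile, +5.1 kcal/mol is the shift of the cyclopropyl member's reaction energy and +4.9 kcal/mol that of the 3-methoxyphenyl member's; the difference between the two changes by 0.2 kcal/mol, from +2.8 kcal/mol to +2.6 kcal/mol.

The count for this class covers 196 pairs built from 175 reactions: 0.6 kcal/mol is the median size of a difference's change, 4.6 kcal/mol that of a reaction energy's shift; in eight pairs out of ten the change is 1.1 kcal/mol or less; a lower member can be named in the gas phase in 136 pairs: in the conductor-like model of acetonitrile the same member is lower in 127, the other in none, and the call is too close in 9; this pair is one of the pairs counted for the class.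

In the case of one more pair from this class, the difference in the gas phase serves as the estimate in the conductor-like model of acetonitrile, to within 1.1 kcal/mol eight times out of ten; in 127 of the 136 ranked pairs the lower member stays the same; a difference changes by 0.6 kcal/mol in the median, a reaction energy on its own shifts by 4.6 kcal/mol: at least twice as much; the 1.1 kcal/mol reflects how the differences scatter, not how accurate the continuum model is.

For this pair the rule is off by 0.2 kcal/mol, a miss within the 1.1 kcal/mol that covers eight pairs in ten; in the gas phase as in the conductor-like model of acetonitrile, the lower reaction energy belongs to the cyclopropyl member.

How often such an estimate holds was counted on some computed cases of the class; for further cases it may hold less often.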